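On seeing `CC12CC1C2(C)C(O)O` set beside `CC1=C(C)CC1` and `O=CO`, the forecaster thought of a fragmentation akin to a retro-ene reaction. The drawn structures say what must change. The labelled reaction is `C[C:2]1([CH:9](O)[OH:7])[CH:5]2C[C:1]21C>>C[C:2]1=[C:1](C)C[CH2:5]1.O[CH:9]=[O:7]`. The hydroxyl hydrogen H7 sits on O7 in the reactant and on the ring carbon C5 in the product: O7-H7 breaks and C5-H7 forms. Within the bicyclic carbon skeleton C1-C5 breaks, and the exocyclic bond C2-C9 breaks, which releases the carbon that bears the two hydroxyl groups. In the products C2-C1 rises to a double bond inside a four-membered ring, and C9-O7 rises to a double bond in the acid. The reacting atoms H7, O7, C9, C2, C1 and C5 form a ring of six atoms at the transition state.

The forecaster reasoned that opening the bicyclic skeleton to the monocyclic alkene should release much energy, and that the new carbonyl group should add to this. An energy release of that kind would, in the forecaster's view, place the transition state early. On the barrier, the forecaster argued that two carbon-carbon single bonds would have to break. It reasoned that a weakly acidic hydroxyl proton would have to be handed to a saturated carbon. The forecaster mistook C1-C5, which is the central bond of the bicycle, for a side bond, and so judged that it should be the less reactive one to open. The forecaster thought that the methyl groups on C1 and C2 would help the developing alkene, and that the remaining hydroxyl group on C9 would help the developing carbonyl. These helpers were expected to bring the barrier down somewhat from where the other factors would put it. On the geometry, the forecaster pictured carbanion-like character building at C5, which would then take up the proton. The hydrogen was therefore expected to lie closer to oxygen than to carbon at the saddle point. The oxygen-hydrogen bond should then be only a little stretched, and the carbon-hydrogen contact should remain long. A proton mostly on oxygen was a second ground on which the forecaster concluded that the transition state would be early.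

The saddle point and the energies are the RGD1 data set's: electronic energies at B3LYP-D3/TZVP in the gas phase, each side as the set optimised it, each molecule on its own. The set assigned the saddle point to this reaction with a trained classifier and reports no path followed from it at a DFT level. Bond orders (Wiberg, IAO basis) and IAO charges are ours, at B3LYP-D3(BJ)/def2-SVP on the set's geometries.

The geometry of the saddle point comes before the energies, and the hydrogen is the natural place to begin. The optimised structure has a C5-H7 distance of 1.18 Å at the transition state. For this contact, the forecast of 1.50 Å for C5-H7 came out 0.32 Å too long. On the oxygen side of the same hydrogen the calculation finds an O7-H7 distance of 1.57 Å. The forecast of 1.15 Å for O7-H7 came out 0.42 Å too short. The bond orders of these two bonds accompany the lengths: there is a C5-H7 bond order of 0.68 and an O7-H7 bond order of 0.21.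

The two carbon-carbon bonds are the next to ask about. Between them, C2-C9 at the transition state, 1.67 Å, is shorter than C1-C5, 1.80 Å, and the bond order of C1-C5 at the transition state, 0.39, is smaller than that of C2-C9, 0.77. The two bonds that gain double-bond character show a C9-O7 bond order of 1.31 at the transition state and a C2-C1 bond order of 1.20.

How far has each bond come at the saddle point? For the hydrogen, C5-H7 stands at 72% of its change in bond order, and O7-H7 stands at 75% of its change in bond order. In the carbon skeleton, C1-C5 stands at 57% of its change in bond order, while C2-C9 stands at 19% of its change in bond order. Over the set, on average the four forming and breaking bonds stand at 56% of their change in bond order, and the same analysis returns a synchronicity of 0.78 at the transition state. Regarding where the saddle point stands between the two sides, the blind forecast that the transition state would be early does not hold: the saddle point is central.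

The energies remain. The step has a reaction energy of -21.7 kcal/mol. For the way back there is a 49.8 kcal/mol reverse barrier above the separate products. In the forward direction the data set reports a barrier above the reactant that comes to 28.1 kcal/mol. Set against this number, the blind forecast of 40.0 kcal/mol for the barrier came out 11.9 kcal/mol too high.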